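`C[C:1]1=[CH:5]C[CH:7]=[CH:8]1.FC(F)(F)[CH:6]=[O:2]`

Question: what does exchanging the methyl group on C6 for a trifluoromethyl group do to the barrier and to the transition state of this ring-forming addition of an aldehyde to a methyl-substituted cyclopentadiene?

Begin with the drawn structures. The five-membered ring `C[C:1]1=[CH:5]C[CH:7]=[CH:8]1` carries a methyl group on C1, next to the reacting atom C5. The aldehyde is `FC(F)(F)[CH:6]=[O:2]` in the trifluoromethyl member and `C[CH:6]=[O:2]` in the methyl member. The varied group sits directly on C6, an atom that gains a bond, and one atom away from O2. In both members C5-C6 forms and C7-O2 forms, and the reacting atoms make up a ring of six atoms at an exo transition state. The whole step for the trifluoromethyl member is `C[C:1]1=[CH:5]C[CH:7]=[CH:8]1.FC(F)(F)[CH:6]=[O:2]>>C[C:1]1=[CH:8][C@@H:7]2C[C@H:5]1[C@@H:6](C(F)(F)F)[O:2]2`.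

The forecaster reasoned that the trifluoromethyl group would pull electron density away from C6 and O2. It thought that the empty orbital of the carbonyl group would then lie closer in energy to the filled orbital of the ring partner. The methyl group on C6 was expected to push density the opposite way and to leave the carbonyl group sluggish. The forecaster expected the trifluoromethyl member to have the clearly lower barrier.

On conventions, barriers are counted from the separated molecules; unless something else is named they are given in electronic energy, in the gas phase, at ωB97M-V/def2-TZVP//B3LYP-D3(BJ)/def2-SVP. As to which member it is, the blind forecast that the trifluoromethyl member would have the lower barrier holds: the barrier in electronic energy above the separated molecules at ωB97M-V/def2-TZVP//B3LYP-D3(BJ)/def2-SVP in the gas phase for the methyl member, 21.4 kcal/mol, is higher than that for the trifluoromethyl member, 10.3 kcal/mol. In the calculation, the barrier in electronic energy above the separated molecules at ωB97M-V/def2-TZVP//B3LYP-D3(BJ)/def2-SVP in the gas phase of the trifluoromethyl member lies 11.1 kcal/mol below that of the methyl member. The blind forecast of 9.0 kcal/mol for the gap by which the trifluoromethyl member would lie below the other, both barriers taken in electronic energy above the separated molecules at ωB97M-V/def2-TZVP//B3LYP-D3(BJ)/def2-SVP in the gas phase, came out 2.1 kcal/mol too small.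

Now the two transition states. Throughout, bond orders are Wiberg bond orders in the IAO basis, at B3LYP-D3(BJ)/def2-SVP. The changed group stands on C6, and the bond to ask about at the outset is C5-C6. Within the trifluoromethyl member, C5-C6 is further along than C7-O2 at the transition state of the trifluoromethyl member. Within the methyl member, C5-C6 is further along than C7-O2 at the transition state of the methyl member. Side by side, the two members are about the same in the mean share of their change in bond order that the two forming bonds have made and the share of its change in bond order that C5-C6 has made, all at the transition state. The other new bond ends at O2, the neighbour of C6, and there the share of its change in bond order that C7-O2 has made at the transition state of the trifluoromethyl member, 27%, is smaller than that at the transition state of the methyl member, 34%. On how evenly the bonds change, the synchronicity at the transition state of the trifluoromethyl member, 0.68, is smaller than that at the transition state of the methyl member, 0.76. For the end of the step, the reaction energy in electronic energy between the separate, relaxed molecules of the two sides at ωB97M-V/def2-TZVP//B3LYP-D3(BJ)/def2-SVP in the gas phase for the methyl member, -11.7 kcal/mol, is higher than that for the trifluoromethyl member, -22.0 kcal/mol. At the level of the geometries themselves, the barrier in electronic energy above the separated molecules at B3LYP-D3(BJ)/def2-SVP in the gas phase for the trifluoromethyl member, 5.6 kcal/mol, is lower than that for the methyl member, 17.9 kcal/mol.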